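`[Rh+2:6]<-1<-2<-3<-4(<-[n:1]5c(ncc(c5O)-c5n[nH]nn5)-c5[cH:5]cccc5OC(C)C)([O:4]C(C(C)(C)C)=[O:3])<-[c]5([c-]4([c]1([c]3(C)[c]25C)C)C)C`

On both sides of this step N1 of the pyrimidine and O4 stay attached to Rh6, and the hydroxy group, the tetrazole ring and the isopropoxy group keep their places on the substrate. The step is drawn here: `[Rh+2:6]<-1<-2<-3<-4(<-[n:1]5c(ncc(c5O)-c5n[nH]nn5)-c5[cH:5]cccc5OC(C)C)([O:4]C(C(C)(C)C)=[O:3])<-[c]5([c-]4([c]1([c]3(C)[c]25C)C)C)C>>[Rh+2:6]<-1<-2<-3<-4<-5(<-[O:4]=C([OH:3])C(C)(C)C)(<-[c]6([c-]2(C)[c]3([c]5(C)[c]46C)C)C)[c:5]2cccc(OC(C)C)c2-c2[n:1]1c(c(-c1n[nH]nn1)cn2)O`. In the starting complex Rh6 carries pentamethylcyclopentadienyl and pivalate. O3 is the pivalate oxygen left unattached to the metal, and C5 carries H5 on the aryl ring joined to the pyrimidine. What happens here is a carbon-hydrogen cleavage at rhodium in which a bound carboxylate takes the hydrogen. In the drawing Rh6-C5 and H5-O3 form while C5-H5 breaks. The system holds one positive charge in all, with no counterion. The remaining steps of the cycle were not calculated. Opening the carboxylate chelate comes before this step and is not in the barrier. The origin of both energies and geometries is OrbMol v2 (a neural network potential).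

Working from a note on the starting form, the drawing and the kind of step, with no number in hand, the forecaster took the metal for a cationic, electron-poor centre and O3 for the basic arm that would take H5 through a six-membered arrangement, in a concerted, base-assisted metalation with a fairly early, electrophilic saddle point. It judged the start well stabilised, as the hydroxy group beside N1 could hydrogen-bond to the pivalate and the cation, in the gas phase, held its carboxylate tightly. It also reasoned that the aryl ring had to rotate toward the plane of the pyrimidine to form the five-membered metallacycle, against crowding between the ring ligand, the hydroxy group and the aryl ring, while the isopropoxy group, on the far ortho position, twisted the biaryl only a little. These penalties, it concluded, pushed the barrier above that of unhindered cases. For the product it weighed a strong bond from metal to aryl and a neutral acid held through O4 against the lost attraction between carboxylate and cation, along with new ring strain and crowding, and it came down on a mildly uphill step. At the saddle point it pictured the bond from the metal to C5 as nearly formed and the bond from C5 to H5 as clearly stretched.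

OrbMol v2 approximates ωB97M-V/def2-TZVPD, and a small network taught at that level on like steps corrected its electronic energies. Zero-point energy is not part of the electronic energies, and a hydrogen moves in this step. Gas-phase electronic energy is meant, counted from the starting minimum. The calculation gives this step an 8.9 kcal/mol barrier. One initial conformer stands behind the barrier. For the barrier the forecast came to 20.0 kcal/mol, 11.1 kcal/mol too high. The step ends 6.8 kcal/mol below its start. On the end minus the start the forecaster named 5.0 kcal/mol, which is 11.8 kcal/mol too high.

The geometry begins with the contact between the metal and the aryl carbon. At the saddle point Rh6-C5 measures 2.22 Å; it is 2.66 Å before the step and 2.03 Å after the step. For Rh6-C5 at the saddle point the guess came to 2.21 Å, 0.01 Å too short. The bond that breaks comes next. C5-H5 runs from 1.09 Å before the step to 1.35 Å at the transition state. For C5-H5 in the transition state the guess, 1.35 Å, equals what was computed. The atoms Rh6, O4, the carboxyl carbon, O3, H5 and C5 make up the ring in which the hydrogen travels. At the transition state H5-O3 is 1.31 Å, after the step 0.98 Å. At the saddle point the angle C5-H5-O3 comes to 164°. The angle O4-Rh6-C5 is 101° in the transition state. In the end structure Rh6, N1, two ring carbons and C5 form a five-membered metallacycle. The angle N1-Rh6-C5 is 76° at the saddle and 78° after the step. The pivalate has by then become pivalic acid, attached to Rh6 through its carbonyl oxygen O4. Before the step Rh6-O4 is 2.05 Å, at the transition state 2.10 Å, after the step 2.17 Å.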